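Which bonds have to be made and broken here? You read them off the reaction as drawn: `FC(F)(F)c1cccc([C:10]([CH:2]=[C:7]=[O:6])=[O:9])c1.C[C:5](C(F)(F)F)=[O:1]>>C[C@:5]1(C(F)(F)F)[O:9][C:10](c2cccc(C(F)(F)F)c2)=[CH:2][C:7](=[O:6])[O:1]1`. The step drawn here, read from left to right, is a [4+2] cycloaddition of an alpha-oxoketene with a carbonyl compound to a 1,3-dioxin-4-one.

Take the partners in turn. On the left you have `[O:6]=[C:7]=[CH:2][C:10](=[O:9])c1cccc(C(F)(F)F)c1`: a benzene ring with a trifluoromethyl group at the meta position, and on that ring C10, which carries the carbonyl oxygen O9 and is joined to C2. C2 bears one hydrogen and is double-bonded to C7, and C7 is double-bonded to O6: that is the ketene end of the chain. Beside it stands `C[C:5](=[O:1])C(F)(F)F`, a ketone whose carbonyl carbon C5 carries a methyl group and a trifluoromethyl group and is double-bonded to O1.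

What must be made? Two new bonds: O9-C5 forms, and C7-O1 forms. What is broken? No bond is lost outright; three double bonds give way to single ones. O9-C10 drops to a single bond, C2-C7 drops to a single bond, and C5-O1 drops to a single bond. Between them, C10-C2 rises to a double bond. Now count the atoms of the chain: O9, C10, C2 and C7 are four, and O1 and C5 are the other two.

What do you get? A six-membered ring with O9 and O1 both on C5. C5 now bears these two ring oxygens, the methyl group and the trifluoromethyl group, and it is drawn as a stereocentre with one configuration. C10 bears the aryl ring, C2 its hydrogen, and C7 stays a carbonyl carbon with O6 outside the ring.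

The geometries come from B3LYP-D3(BJ)/def2-SVP; the barriers, electronic energies in the gas phase, count from the complex of the two partners. Counted from the separated molecules this step's barrier at M06-2X/def2-TZVP is 4.2 kcal/mol: the two first bind to a complex 6.3 kcal/mol below them, and it is from that complex that the climb to the saddle point starts; so the barriers here count from it. -1.5 kcal/mol: by so much this step's barrier moves from M06-2X/def2-TZVP, 10.5 kcal/mol, to ωB97M-V/def2-TZVP, 9.0 kcal/mol. For that change the class's median is -1.1 kcal/mol over 248 steps computed alike; eight of ten lie between -1.5 kcal/mol and -0.7 kcal/mol; this step lies at the lower edge of that span. Add the class's median to a barrier at M06-2X/def2-TZVP: in eight of ten or more of these steps the sum lay within 0.4 kcal/mol of the barrier at ωB97M-V/def2-TZVP; on a next step of the class allow for as much. For this step too the sum came within the allowance: 9.4 kcal/mol, 0.4 kcal/mol from its barrier at ωB97M-V/def2-TZVP; with nothing added the two barriers lie 1.5 kcal/mol apart; this step is one of the 248 steps counted.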